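Student: When this ring gives up its sulfur dioxide, what happens to the two carbon-sulfur bonds along the way, and how high is the climb?

Tutor: Start with what the drawing shows. The reactant `CO[C:6]1=[CH:8][CH2:4][S:2](=O)(=O)[CH2:9]1` is a five-membered ring. The sulfur S2 carries two oxygens and sits between two methylene groups, C4 and C9. On the opposite side of the ring lies a double bond between C6 and C8, and C6 bears a methoxy group. C9 is attached to that substituted carbon, whereas C4 is attached to C8, which carries only a hydrogen. The products are the open chain `CO[C:6]([CH:8]=[CH2:4])=[CH2:9]` and `O=[S:2]=O`. To get there, C4-S2 breaks and C9-S2 breaks. In the carbon chain, C4-C8 rises to a double bond, C6-C9 rises to a double bond, and C8-C6 drops to a single bond.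

A forecaster who saw only these structures reasoned as follows. It expected a pericyclic loss of the sulfur fragment through one transition state, so the path should have a single stage. The forecaster argued that the methoxy group removes the symmetry of the ring. It pictured a partial negative charge on the leaving fragment and an allyl-like partial positive charge on the carbons. The forecaster reasoned that a C4-S2 stretch running ahead would spread this charge over C4, C8 and C6, and that the oxygen on the end carbon C6 would then help where it counts. A leading C9-S2 stretch would, in the forecaster's view, leave the oxygen on the middle carbon of the allyl unit, where it should help less. It therefore expected C4-S2 to change before C9-S2. The forecaster thought that such extrusions need heating and guessed the barrier accordingly, with the methoxy group expected to trim it slightly. It also judged the step to cost only a small amount of electronic energy, so the transition state should sit midway.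

Now walk along the path. Two conventions come before anything else: what follows is electronic energy at B3LYP-D3(BJ)/def2-SVP in the gas phase wherever nothing else is named, with each barrier counted from the minimum at the reactant end of the path, and bond orders are Wiberg bond orders in the IAO basis. Look at the two bonds to sulfur near the reactant end: at 3% of the stretch of the path in which the bonds change the electronic energy at B3LYP-D3(BJ)/def2-SVP in the gas phase is 5.1 kcal/mol above the minimum at the reactant end of the path, with C4-S2 at 1.90 Å (bond order 0.70), C9-S2 at 1.86 Å (0.71). Next, keep your eye on the same two bonds at the top of the profile: at 46% of that stretch the energy is 16.7 kcal/mol, with C4-S2 at 2.38 Å (bond order 0.32), C9-S2 at 2.08 Å (0.50). Where does the saddle point lie? The transition state comes at 46% of the stretch of the path in which the bonds change. On its position, the blind forecast that the transition state would be central holds: judged by how far the bond changes have come, the transition state is central. The forecast that the path would run in one stage holds: the path runs in one stage.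

What about the sequence of the two bonds? The forecast that C4-S2 would change before C9-S2 along the path has the numbers leaning its way: they put C4-S2 ahead, though not by enough on every measure for a firm call.

The climb itself comes out as a 16.7 kcal/mol barrier in electronic energy above the minimum at the reactant end of the path at B3LYP-D3(BJ)/def2-SVP in the gas phase. On the same geometries, a second method yields a 30.3 kcal/mol barrier in electronic energy above the minimum at the reactant end of the path at ωB97M-V/def2-TZVP//B3LYP-D3(BJ)/def2-SVP in the gas phase. As for the height, the blind forecast of 31.0 kcal/mol for the barrier in electronic energy above the minimum at the reactant end of the path at B3LYP-D3(BJ)/def2-SVP in the gas phase lies 14.3 kcal/mol over the calculated value.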